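`C[C:6]1=[C:5](c2ccc(Br)cc2)[CH2:1][C:2](=[O:3])[CH2:7]1>>C[C:6]([C:5](c1ccc(Br)cc1)=[CH2:1])=[CH2:7].[C-:2]#[O+:3]`

`C[C:6]1=[C:5](c2ncco2)[CH2:1][C:2](=[O:3])[CH2:7]1>>C[C:6]([C:5](c1ncco1)=[CH2:1])=[CH2:7].[C-:2]#[O+:3]`

The pair shown is made of two reactions of a single class: each time, from left to right as drawn, a cheletropic loss of carbon monoxide from a cyclic ketone to a diene.

The 4-bromophenyl member and the oxazol-2-yl member share one ring skeleton and one set of bond changes. The left-hand side of each holds a single molecule: a five-membered ring of C1, C2, C7, C6 and C5, with the ketone carbon C2 double-bonded to O3, a double bond between C5 and C6, and a methyl group on C6. The right-hand side of each holds two molecules: an open-chain diene and carbon monoxide, which is made up of C2 and O3. C1-C2 and C7-C2 break. C1-C5 rises to a double bond, C6-C7 rises to a double bond, and C5-C6 drops to a single bond. C2-O3 is drawn as a triple bond on the right-hand side, with a formal minus charge on C2 and a formal plus charge on O3.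

The one group that is changed stands on C5: a 4-bromophenyl ring in one member, an oxazol-2-yl ring in the other. On the left-hand side, C5 carries it on the ring double bond, next to C1, with C1 between C5 and C2. On the right-hand side, the group stands on the inner diene carbon C5, between C1 and C6. On each side it sits directly on an atom whose bonds change.

The reaction energies compared are electronic ones, for the gas phase; the same structures, those optimised at B3LYP-D3(BJ)/def2-SVP, are used at both levels; which member has the lower, that is the more negative, reaction energy is said only for differences above 1.0 kcal/mol; both reaction energies are defined alike: the difference between the separate, relaxed molecules of the two sides, with the left-hand side subtracted.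

At B3LYP-D3(BJ)/def2-SVP the 4-bromophenyl member shows a reaction energy of 32.6 kcal/mol, the oxazol-2-yl member one of 35.8 kcal/mol, so that the 4-bromophenyl member lies 3.2 kcal/mol lower.

For the reaction energy at ωB97M-V/def2-TZVP the calculation returns 26.6 kcal/mol for the 4-bromophenyl member and 29.1 kcal/mol for the oxazol-2-yl member: the 4-bromophenyl member is lower in reaction energy by 2.5 kcal/mol.

On paper, the oxazol-2-yl member's reaction forwards and the 4-bromophenyl member's backwards add up to an exchange, whose energy is the oxazol-2-yl member's reaction energy less the 4-bromophenyl member's.

The 4-bromophenyl member's reaction energy shifts by -6.0 kcal/mol between B3LYP-D3(BJ)/def2-SVP and ωB97M-V/def2-TZVP; the oxazol-2-yl member's shifts by -6.7 kcal/mol; the difference was +3.2 kcal/mol and becomes +2.5 kcal/mol: a change of 0.7 kcal/mol.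

In this class, where 320 pairs of 264 reactions are counted, one reaction energy shifts by 4.5 kcal/mol and a pair's difference by 0.5 kcal/mol (median sizes); in eight pairs out of ten the difference changes by 1.1 kcal/mol at most; ranking is possible at B3LYP-D3(BJ)/def2-SVP for 192 pairs: at ωB97M-V/def2-TZVP the ranking comes out the same in 148, opposite in none, too close to call in 44; this pair is one of the pairs counted for the class.

Looking ahead to the next pair of this class, carry the difference at B3LYP-D3(BJ)/def2-SVP over unchanged; eight times out of ten the difference at ωB97M-V/def2-TZVP lies within 1.1 kcal/mol of that; the lower member stays the lower in 148 of 192 pairs that can be ranked; for a single reaction energy the median shift is 4.5 kcal/mol: at least twice a difference's 0.5 kcal/mol; whether either level is right in itself, these counts do not say.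

This pair: a change of 0.7 kcal/mol in the difference, within the 1.1 kcal/mol that covers eight pairs in ten; the ranking is the same both times: the 4-bromophenyl member lies lower at B3LYP-D3(BJ)/def2-SVP and at ωB97M-V/def2-TZVP.

How often such an estimate holds was counted on some computed cases of the class; for further cases it may hold less often.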